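Two partners meet here, drawn with their reacting atoms numbered: `O=c1o[cH:5][cH:7][cH:3][c:2]1Cl.CC(C)(C)[C:1]#[CH:8]>>CC(C)(C)[C:1]1=[CH:8][C@@:2]2(Cl)C(=O)O[C@@H:5]1[CH:7]=[CH:3]2`. Start with what sits on those atoms. C2 carries the chlorine and stands right next to the carbonyl carbon of the ring. C5 carries a hydrogen and is bonded to the ring oxygen. C3 and C7 each carry a hydrogen and lie in between, so the carbon chain of the ring runs C2, C3, C7, C5. On the other partner, C1 carries the tert-butyl group, and C8 is the alkyne end with its hydrogen.

The ring partner, `O=c1o[cH:5][cH:7][cH:3][c:2]1Cl`, has six ring atoms, and its ester group is part of the ring. The other partner, `C#CC(C)(C)C`, brings a carbon-carbon triple bond. As drawn, C2 and C5 are the two ends of the carbon chain, so these are the atoms that the alkyne has to span.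

The product, `CC(C)(C)[C:1]1=[CH:8][C@:2]2(Cl)[CH:3]=[CH:7][C@H:5]1OC2=O`, shows which way round this happens. C8 is joined to the chlorine-bearing C2, and C1, with its tert-butyl group, is joined to C5, the carbon on the ring oxygen. So C2-C8 forms and C5-C1 forms. In the same step, C2-C3 drops to a single bond and C7-C5 drops to a single bond, while C3-C7 rises to a double bond. C8-C1 goes from a triple bond to a double bond.

C2 and C5 are now bridgeheads, linked by three bridges of two atoms each: C8 and C1, then C3 and C7, then the carbonyl carbon and the ring oxygen. The ester group stays in the product as one of these bridges, and the product holds every atom of both partners.

No structure was relaxed in a solvent: each number there rests on single points at the gas-phase geometries and is set against the gas phase; energies are electronic, at B3LYP-D3(BJ)/def2-SVP, the barrier counted from the complex of the two partners; 0.5 kcal/mol or less counts as about the same. The calculation finds a barrier of 24.8 kcal/mol in the gas phase for joining C8 to C2 and C1 to C5. Acetonitrile raises the barrier by 0.6 kcal/mol in the conductor-like model and raises it by 0.3 kcal/mol in SMD: the second counts as about the same as in the gas phase. Toluene raises the barrier by 0.3 kcal/mol in the conductor-like model and lowers it by 0.1 kcal/mol in SMD: both count as about the same as in the gas phase. In the conductor-like model the barrier comes out about the same in acetonitrile and in toluene: 0.3 kcal/mol apart. Charges are IAO charges. The labelled atoms are C1 and C8 of the alkyne and C2, C3, C7 and C5 of the ring, and the bonds that change at them are C2-C8 and C5-C1, which form, and C2-C3, C3-C7, C7-C5 and C8-C1, which change their order. The labelled atoms bear about as much charge, whatever its sign, at the transition state as at the reactant end of the path. Take 100 steps computed alike whose labelled atoms bear about as much charge, signs aside, at the transition state: acetonitrile in the conductor-like model lowers the barrier in 48 of them, leaves it about the same in 35 and raises it in 17; this step is among the 17 with the higher barrier; in SMD acetonitrile leaves this step's barrier about the same.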